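`C[N-:8][N+:6]#[C:1]C(F)(F)F.c1cc(C[C:5]#[CH:3])co1`

Five atoms make up the ring in which the bonds change: C1, N6 and N8 from one molecule, C3 and C5 from the other. The step as drawn is `C[N-:8][N+:6]#[C:1]C(F)(F)F.c1cc(C[C:5]#[CH:3])co1>>C[n:8]1[n:6][c:1](C(F)(F)F)[c:5](Cc2ccoc2)[cH:3]1`. The step drawn here, read from left to right, is a 1,3-dipolar cycloaddition of a nitrile imine to an alkyne. Partner A is `C[N-:8][N+:6]#[C:1]C(F)(F)F`, which bears C1, N6 and N8, and partner B is `[CH:3]#[C:5]Cc1ccoc1`, which bears C3 and C5.

N8 carries a methyl group, C1 carries the trifluoromethyl group, and N6 stands between them. C3 is the alkyne end with its hydrogen, and C5 carries a methylene group linked to a furan ring. Two bonds have to form, C1-C5 and N8-C3, and these close a five-membered ring with two neighbouring nitrogens. How long are those two bonds at the saddle point? Has one come further than the other? What does it cost to bend each partner into shape, how high is the climb, and where does the step end?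

The saddle point, with a single imaginary frequency of 351i cm-1, has lengths of 2.36 Å for C1-C5 and 2.39 Å for N8-C3 at the transition state. The product has C1-C5 measuring 1.42 Å at the product end of the path and N8-C3 measuring 1.36 Å. Now for how far each bond has come, where by bond order is meant the Wiberg bond order in the IAO basis, by charge the IAO charge, at B3LYP-D3(BJ)/def2-SVP. The bond order of C1-C5 at the transition state, 0.22, and that of N8-C3, 0.20, are about the same, and at the transition state, C1-C5 and N8-C3 are about equally far along. The other three ring bonds show a bond order of 1.53 for N6-N8 at the transition state, a bond order of 2.02 for C1-N6 and a bond order of 2.64 for C5-C3. The two forming bonds have made 16% of their change in bond order on average. This is an early transition state, and the path runs in one stage.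

Which pair of frontier orbitals lies closer? The gap from the HOMO of partner A to the LUMO of partner B at B3LYP-D3(BJ)/def2-SVP, 7.2 eV, is larger than the gap from the HOMO of partner B to the LUMO of partner A at B3LYP-D3(BJ)/def2-SVP, 4.9 eV.

Now the energies, where what follows is electronic energy at ωB97M-V/def2-TZVP on geometries from B3LYP-D3(BJ)/def2-SVP in the gas phase, with each barrier counted from the separated molecules, wherever nothing else is named. Bending the partners into shape comes first: the electronic distortion energy of partner A at B3LYP-D3(BJ)/def2-SVP in the gas phase, 10.7 kcal/mol, is larger than that of partner B, 5.7 kcal/mol. Against that cost stands an electronic interaction energy of -14.0 kcal/mol between the two distorted partners at the transition state at B3LYP-D3(BJ)/def2-SVP in the gas phase. How high is the climb from the separate partners? The calculation puts it at a barrier of 7.5 kcal/mol at ωB97M-V/def2-TZVP//B3LYP-D3(BJ)/def2-SVP in the gas phase, in electronic energy, above the separated molecules. The step ends in the new ring, with a reaction energy of -117.9 kcal/mol at ωB97M-V/def2-TZVP//B3LYP-D3(BJ)/def2-SVP in the gas phase, in electronic energy, between the separate, relaxed molecules of the two sides.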